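Which bonds have to be made and which lost, between which labelled atoms, in `COC(=O)[c:2]1c(=O)o[cH:9][cH:3][cH:8]1.COC(=O)O[CH:6]=[CH2:1]>>COC(=O)O[C@H:6]1[C@H:9]2OC(=O)[C@:2](C(=O)OC)([CH:8]=[CH:3]2)[CH2:1]1`?

The step drawn here, read from left to right, is a Diels-Alder reaction of a 2-pyrone with an alkene.

On the left stands a six-membered lactone ring built from C2, C8, C3, C9, the ring oxygen and the ring carbonyl carbon, with a methyl ester group on C2. Beside it stands methyl vinyl carbonate, whose alkene carbons are C6 and C1: C6 carries the carbonate oxygen and one hydrogen, and C1 is a methylene end. On the right stands one molecule, a bridged bicyclic lactone. Two bonds form, each a carbon-carbon single bond. C2-C1 joins the methylene end to the ring carbon with the ester group. C9-C6 joins the ring carbon bonded to the ring oxygen to the alkene carbon with the carbonate oxygen. Among the drawn bonds, C1-C6 drops to a single bond, and C2-C8 and C3-C9 each drop to a single bond as well. C8-C3 rises to a double bond. In the product, C2 has four carbon neighbours: C1, C8, the ester carbonyl carbon and the lactone carbonyl carbon. C9 carries C6, C3, the ring oxygen and one hydrogen, while C6 carries C1, C9, the carbonate oxygen and one hydrogen. C2 and C9 are the bridgeheads, linked by three bridges: C1-C6, C8-C3, and the lactone carbonyl carbon with the ring oxygen.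

The comparison is of electronic energies in the gas phase; the geometries come from B3LYP-D3(BJ)/def2-SVP and stay the same at both levels; by reaction energy is meant the difference between the separate, relaxed molecules of the two sides. This step's reaction energy is -26.4 kcal/mol at B3LYP-D3(BJ)/def2-SVP and -32.4 kcal/mol at ωB97M-V/def2-TZVP, a shift of -6.0 kcal/mol. Among the 317 steps counted for this class, the median shift is -5.2 kcal/mol and eight of ten fall between -6.4 kcal/mol and -4.2 kcal/mol; this step is among those counted and lies inside that span. Given a further step of the class, take 5.2 kcal/mol off the value at B3LYP-D3(BJ)/def2-SVP, and the result estimates its reaction energy at ωB97M-V/def2-TZVP, give or take 1.2 kcal/mol, that span's farthest reach from its median; it is the shift's spread that the margin measures: how near either level comes to the true value is another matter. For this step the rule yields -26.4 kcal/mol less 5.2 kcal/mol, that is -31.6 kcal/mol; the calculation at ωB97M-V/def2-TZVP has -32.4 kcal/mol, a gap of 0.8 kcal/mol, inside the margin.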